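I start with `C[CH2:3][C:6](=O)[C@H:7](C)[CH:9]=O`. It has two carbonyl groups, a ketone at C6 and an aldehyde at C9. C7 stands between them and carries a methyl group and a hydrogen. On the other side of C6 stands an ethyl group, bound through its methylene carbon C3. So C6 is bonded to C3 and to C7, and C7 is bonded to C9.

Now the products. One is `C[CH:7]=[C:6]=O`, which keeps C7 and C6. The other is `C[CH2:3][CH:9]=O`, which holds C3 and C9. I go through the bonds one by one. C3-C6 breaks. C7-C9 breaks. C3-C9 forms. C7-C6 rises to a double bond. The ethyl group and the formyl group leave neighbouring carbons and join each other. I write the whole change as `C[CH2:3][C:6](=O)[C@H:7](C)[CH:9]=O>>C[CH:7]=[C:6]=O.C[CH2:3][CH:9]=O`.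

At the saddle point the reacting atoms C3, C6, C7 and C9 form a ring of four atoms. That much the structures tell me. Energies they do not tell me.

What is open? How high is the barrier for this exchange? How does the number depend on the level that is named with it? Where do the products lie against the reactant?

I fix the convention before any number: unless something else is named, an energy here is an electronic energy at B3LYP-D3(BJ)/def2-SVP in the gas phase, and a barrier is counted from the minimum at the reactant end of the path. The saddle point and the minima on both sides were optimised at B3LYP-D3(BJ)/def2-SVP, and every other level is a single point on those structures.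

I take the barrier, level by level: keeping the structures of the saddle point and of the minima on both sides as B3LYP-D3(BJ)/def2-SVP gave them, the barrier in electronic energy above the minimum at the reactant end of the path in the gas phase is 85.2 kcal/mol at B3LYP-D3(BJ)/def2-SVP, 85.9 kcal/mol at M06-2X/def2-TZVP and 86.8 kcal/mol at ωB97M-V/def2-TZVP.

Next I look at each shift against the starting level. For one of the two single-point levels, in electronic energy in the gas phase, the change from B3LYP-D3(BJ)/def2-SVP to M06-2X/def2-TZVP//B3LYP-D3(BJ)/def2-SVP moves the barrier, counted from the minimum at the reactant end of the path, by 0.7 kcal/mol, which counts as about the same. For the other, in electronic energy in the gas phase, the change from B3LYP-D3(BJ)/def2-SVP to ωB97M-V/def2-TZVP//B3LYP-D3(BJ)/def2-SVP raises the barrier, counted from the minimum at the reactant end of the path, by 1.6 kcal/mol.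

Now the other end of the path. The optimised minima yield a reaction energy of 26.1 kcal/mol in electronic energy between the minima at the two ends of the path at B3LYP-D3(BJ)/def2-SVP in the gas phase. The single points come next, and I find a reaction energy of 24.9 kcal/mol in electronic energy between the minima at the two ends of the path at M06-2X/def2-TZVP//B3LYP-D3(BJ)/def2-SVP in the gas phase. The remaining level returns a reaction energy of 25.8 kcal/mol in electronic energy between the minima at the two ends of the path at ωB97M-V/def2-TZVP//B3LYP-D3(BJ)/def2-SVP in the gas phase.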